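`C[C:2]1=[CH:1][CH:5]=[CH:9]C1.O=C[C:4](Cl)=[CH2:3]`

One group changes between our two structures: the group on C2 of the five-membered ring. In the methyl member that carbon carries a methyl group, and the diene is `CC1=CC=CC1`. In the chloro member it carries a chlorine, and the diene is `ClC1=CC=CC1`. The partner is `C=C(Cl)C=O` in both members. Let us write out the methyl reaction with its labels, `C[C:2]1=[CH:1][CH:5]=[CH:9]C1.O=C[C:4](Cl)=[CH2:3]>>C[C@@:2]12C[C@@H:9]([CH:5]=[CH:1]1)[CH2:3][C@@:4]2(Cl)C=O`, and read the board from there.

The diene ends are C2 and C9. On the partner, C4 carries a chlorine and the formyl group, and C3 is the methylene end. Two bonds form, C2-C4 and C9-C3. C1-C5 rises to a double bond, while C2-C1, C5-C9 and C4-C3 each drop to a single bond. The reacting atoms form a ring of six atoms at the transition state, which in both members is endo, with the formyl group s-cis to the C4-C3 double bond. Now look at where our change sits: the varied group stands directly on C2, an atom that gains a bond.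

That leaves us some open questions. What does replacing the methyl group with chlorine do to the barrier? How far has each new bond come at the transition state? Where does each reaction end?

Let us settle our energy convention now: unless something else is named, an energy here is an electronic energy at ωB97M-V/def2-TZVP on geometries from B3LYP-D3(BJ)/def2-SVP in the gas phase, and a barrier is counted from the separated molecules. Now the barrier itself: from the methyl member to the chloro member the barrier in electronic energy above the separated molecules at ωB97M-V/def2-TZVP//B3LYP-D3(BJ)/def2-SVP in the gas phase goes up by 2.0 kcal/mol, from 8.8 kcal/mol to 10.8 kcal/mol.

Next we go to the two transition states, one bond at a time, and we need a convention here too: the bond orders are of Wiberg's kind, in the IAO basis, at B3LYP-D3(BJ)/def2-SVP. The varied group stands on C2. The bond to ask about next is C2-C4, and then its partner C9-C3. How far has each come in the two members, and how evenly are they changing? The two members are about the same in the mean share of their change in bond order that the two forming bonds have made, the share of its change in bond order that C2-C4 has made, the share of its change in bond order that C9-C3 has made and the synchronicity, all at the transition state.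

Now let us look inside each structure in turn. Which of the two new bonds is further along? At the transition state of the methyl member, C2-C4 is less advanced than C9-C3. At the transition state of the chloro member, C2-C4 is less advanced than C9-C3. And where on the path do these saddle points stand? The transition state is early in both members.

Now the far end of the step, with the two products side by side: `C[C@:2]12[CH:1]=[CH:5][C@H:9](C1)[CH2:3][C@@:4]2(Cl)C=O` and `O=C[C@:4]1(Cl)[CH2:3][C@@H:9]2[CH:5]=[CH:1][C@@:2]1(Cl)C2`. In each, C2 keeps its group and holds the new bond to C4. For the energy of the whole step, the reaction energy in electronic energy between the separate, relaxed molecules of the two sides at ωB97M-V/def2-TZVP//B3LYP-D3(BJ)/def2-SVP in the gas phase for the methyl member, -30.9 kcal/mol, and that for the chloro member, -30.7 kcal/mol, are about the same.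

One last comparison goes on the board beside the barriers we started with: the barrier in electronic energy above the separated molecules at B3LYP-D3(BJ)/def2-SVP in the gas phase for the methyl member, 0.7 kcal/mol, is lower than that for the chloro member, 3.0 kcal/mol.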